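`C[SiH:4](C)[CH2:2]/[CH:7]=[CH:9]/c1ccc(Cl)cc1`

One bond to make, Si4-C9, and one to break, Si4-C2: that is the job in `C[SiH:4](C)[CH2:2]/[CH:7]=[CH:9]/c1ccc(Cl)cc1>>C[SiH:4](C)[C@@H:9](c1ccc(Cl)cc1)[CH:7]=[CH2:2]`. As drawn, from left to right, this step is a 1,3-silyl shift of an allylsilane.

Reading the drawing, silicon starts on the methylene carbon C2 and ends on C9, the carbon that carries the chlorophenyl ring. The three-carbon chain C2, C7, C9 keeps its atoms, and its double bond changes place: C2-C7 rises to a double bond, and C7-C9 drops to a single bond. The two methyl groups and the hydrogen on silicon stay put in the drawing, and so does the chlorine on the ring.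

The saddle point and the minima on both sides were optimised at B3LYP-D3(BJ)/def2-SVP. Every other level here is a single point on those structures. A chemist picking up a barrier from a paper has some plain questions for this step. How high is the saddle point above the allylsilane? How far apart are the numbers from one level to the next? And how do the two ends of the step stand to each other?

For the heights that follow, barriers are counted from the reactant at its lowest located minimum; unless something else is named they are given in electronic energy, in the gas phase, at B3LYP-D3(BJ)/def2-SVP. On the optimised structures, the step carries a barrier in electronic energy above the reactant at its lowest located minimum at B3LYP-D3(BJ)/def2-SVP in the gas phase that comes to 48.2 kcal/mol. The first single point gives a barrier in electronic energy above the reactant at its lowest located minimum at B3LYP-D3(BJ)/def2-TZVP//B3LYP-D3(BJ)/def2-SVP in the gas phase that comes to 47.0 kcal/mol. The second single point brings in another functional and another basis set, and it gives a barrier in electronic energy above the reactant at its lowest located minimum at ωB97X-D/6-311+G(d,p)//B3LYP-D3(BJ)/def2-SVP in the gas phase that comes to 50.3 kcal/mol.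

Now the two ends of the step, taken level by level in that same order. The optimised structures give a 5.6 kcal/mol reaction energy in electronic energy between the separate, relaxed molecules of the two sides at B3LYP-D3(BJ)/def2-SVP in the gas phase. The first single point gives a 5.0 kcal/mol reaction energy in electronic energy between the separate, relaxed molecules of the two sides at B3LYP-D3(BJ)/def2-TZVP//B3LYP-D3(BJ)/def2-SVP in the gas phase. The second gives a 3.9 kcal/mol reaction energy in electronic energy between the separate, relaxed molecules of the two sides at ωB97X-D/6-311+G(d,p)//B3LYP-D3(BJ)/def2-SVP in the gas phase.

Back to the barrier, and to the gap between each single point and the level that found the geometry. Set against B3LYP-D3(BJ)/def2-SVP, B3LYP-D3(BJ)/def2-TZVP//B3LYP-D3(BJ)/def2-SVP lowers the barrier, counted from the reactant at its lowest located minimum, by 1.1 kcal/mol, both in electronic energy in the gas phase. Set against B3LYP-D3(BJ)/def2-SVP, ωB97X-D/6-311+G(d,p)//B3LYP-D3(BJ)/def2-SVP raises the barrier, counted from the reactant at its lowest located minimum, by 2.1 kcal/mol, both in electronic energy in the gas phase.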